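The forecaster could see two drawn structures and the list of bonds that change. It could not see any energy, any length or any bond order from the calculation. The reactant is the open chain `N[CH:1]=[N+:5]=[CH:2][NH:6][O-:8]`, the product the ring `N[CH:1]1[O:8][NH:6][CH:2]=[N:5]1`.

What do the drawings say by themselves? O8 carries a formal negative charge and is bonded to N6, which is bonded to C2. N5 carries the formal positive charge and is double-bonded to both C1 and C2. C1 also bears an amino group. In the product O8 is bonded to C1, so a ring of five atoms closes, and no formal charge remains. C1-O8 forms. C1-N5 drops to a single bond.

How high would the barrier be? The forecaster reasoned that the oxygen anion next to a nitrogen lone pair is poorly stabilised and eager to bond. It reasoned that the terminal carbon of the cationic cumulene should be a ready partner for it. The forecaster thought that cancelling the separated charges would be a strong driving force in the gas phase. The only costs it expected were the bending of the cumulene and some arranging of the tether, and it judged that neither would be expensive. A low barrier was therefore expected.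

Where along the path would the saddle point lie? The forecaster argued that charge neutralisation would set in while the carbon-oxygen distance was still long. It expected an early transition state with the new bond only weakly established.

Now to the calculation, beginning with geometry. The reacting atoms form a ring of five atoms at the saddle point, which has a single imaginary frequency of 346i cm-1, and the path has a single stage. The optimised saddle point has C1-O8 measuring 2.19 Å at the transition state, against C1-O8 measuring 1.48 Å at the product end of the path. On this distance, the blind forecast of 2.05 Å for C1-O8 at the transition state is 0.14 Å shorter than the calculated value and counts as a hit.

How far have the bonds come? For what follows, bond orders are Wiberg bond orders in the IAO basis and charges are IAO charges, at B3LYP-D3(BJ)/def2-SVP. The new bond shows a bond order of 0.26 for C1-O8 at the transition state, and C1-O8 stands at 25% of its change in bond order. Around the ring the calculation finds a bond order of 1.37 for C1-N5, a bond order of 1.41 for C2-N5 and a bond order of 1.38 for N6-C2. The charge on the carbon end goes from 0.15 e on C1 at the reactant end of the path to 0.24 e on C1 at the transition state. The oxygen end carries -0.52 e on O8 at the reactant end of the path and -0.56 e on O8 at the transition state. The charges on C1 and O8 have both grown in size by the saddle point, so the guess of early charge neutralisation does not hold for these atoms. As to the place of the saddle point on the path, the blind forecast that the transition state would be early holds: this is an early transition state.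

What remains is the energy. By convention, barriers are counted from the minimum at the reactant end of the path; unless something else is named they are given in electronic energy, in the gas phase, at ωB97M-V/def2-TZVP//B3LYP-D3(BJ)/def2-SVP. Ring closure comes with a reaction energy of -3.8 kcal/mol in electronic energy between the minima at the two ends of the path at ωB97M-V/def2-TZVP//B3LYP-D3(BJ)/def2-SVP in the gas phase. The climb to the saddle point comes out as a barrier of 16.3 kcal/mol in electronic energy above the minimum at the reactant end of the path at ωB97M-V/def2-TZVP//B3LYP-D3(BJ)/def2-SVP in the gas phase. The blind forecast of 8.0 kcal/mol for the barrier in electronic energy above the minimum at the reactant end of the path at ωB97M-V/def2-TZVP//B3LYP-D3(BJ)/def2-SVP in the gas phase lies 8.3 kcal/mol under the calculated value.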